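Notes on `Cl[C:3]#[N+:4][O-:8].[CH2:1]=[S:2]>>Cl[C:3]1=[N:4][O:8][CH2:1][S:2]1`: two bonds have to form, C3-S2 and O8-C1, and no bond breaks outright. C3-N4 goes from triple to double as drawn, S2-C1 drops to a single bond, and O8-N4 is a single bond on both sides as drawn. The five-membered ring closes through C3, S2, C1, O8 and N4, with the chlorine staying on C3.

Now the one change: the partner `[CH2:1]=[S:2]` becomes `C[CH:1]=[S:2]`, a methyl group in place of a hydrogen on C1. The other partner, `[O-:8][N+:4]#[C:3]Cl`, is the same in both reactions. The group sits directly on an atom that gains a bond: C1, the carbon end of O8-C1.

Open points to work through. What does a methyl group on that carbon do to the barrier? Does O8-C1 look any different at the transition state, and what about C3-S2 at the other side of the ring? Where does each reaction end up?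

Energies are given in electronic energy at ωB97M-V/def2-TZVP//B3LYP-D3(BJ)/def2-SVP in the gas phase, unless something else is named, and a barrier is counted from the separated molecules. On the barrier itself, going from the hydrogen member to the methyl member raises the barrier in electronic energy above the separated molecules at ωB97M-V/def2-TZVP//B3LYP-D3(BJ)/def2-SVP in the gas phase by 1.3 kcal/mol, from -0.1 kcal/mol to 1.2 kcal/mol.

Next the saddle points, one bond at a time. The bond orders are of Wiberg's kind, in the IAO basis, at B3LYP-D3(BJ)/def2-SVP. The group is on C1. The bond to ask about next is O8-C1, then C3-S2. How long are the two at each saddle point? The optimised structures have C3-S2 at 2.58 Å and O8-C1 at 2.40 Å at the transition state of the hydrogen member, and C3-S2 at 2.55 Å and O8-C1 at 2.43 Å at the transition state of the methyl member. Set side by side, the two members are about the same in the O8-C1 distance, the mean share of their change in bond order that the two forming bonds have made and the synchronicity, all at the transition state.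

Which of the new bonds has come further in the hydrogen member? C3-S2 and O8-C1 are about equally far along at the transition state of the hydrogen member. And where does the saddle point sit along the path? In the calculation, the transition state is early in both members.

Now the end of the step, the closed rings `ClC1=NOCS1` and `C[C@@H]1ON=C(Cl)S1`. The reaction energy in electronic energy between the separate, relaxed molecules of the two sides at ωB97M-V/def2-TZVP//B3LYP-D3(BJ)/def2-SVP in the gas phase for the methyl member, -57.8 kcal/mol, is higher than that for the hydrogen member, -59.0 kcal/mol.

One last line for later use: the barrier in electronic energy above the separated molecules at B3LYP-D3(BJ)/def2-SVP in the gas phase for the hydrogen member, -3.7 kcal/mol, and that for the methyl member, -2.8 kcal/mol, are about the same.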